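Student: The same diene and the same alkene can join in four ways; which bonds does each way make, and how high are the four barriers?

Look at what is drawn. The diene `FC(F)(F)[C:1]([CH:5]=[CH2:2])=[CH2:9]` is a chain of four carbons, C9, C1, C5 and C2. The trifluoromethyl group sits on the inner carbon C1, right next to the methylene end C9, while the other methylene end, C2, is attached to C5, which bears only hydrogen. The alkene `C/[CH:4]=[CH:8]/C#N` has a methyl group on C4 and a cyano group on C8.

The fork lies in which end meets which. In the two para paths C2-C8 forms and C9-C4 forms, giving `C[C@@H:4]1[CH2:9][C:1](C(F)(F)F)=[CH:5][CH2:2][C@H:8]1C#N` by the endo approach and `C[C@H:4]1[CH2:9][C:1](C(F)(F)F)=[CH:5][CH2:2][C@@H:8]1C#N` by the exo approach. These two drawings are mirror images, and each path gives both enantiomers. In the two meta paths C2-C4 forms and C9-C8 forms, and the drawn product is `C[C@H:4]1[CH2:2][CH:5]=[C:1](C(F)(F)F)[CH2:9][C@@H:8]1C#N`. In every case the reacting atoms make a ring of six at the transition state, C5-C1 rises to a double bond, C1-C9 and C5-C2 drop to single bonds, and the alkene bond between C4 and C8 drops to a single bond.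

What would one say from the structures alone? The forecaster reasoned that the trifluoromethyl group would leave C9 the electrophilic end of the diene and C2 the nucleophilic end. It reasoned that the cyano group would draw density from C8, and so mistook C4 for the richer alkene carbon, when that group in fact makes C4 the electron-poor, electrophilic end. Pairing C4 with C9 and C8 with C2 was expected, on that mistaken premise, to suit the para paths, while the meta paths were expected to suffer from bringing the cyano group beside the trifluoromethyl group. Within each pairing the forecaster thought that the cyano group lying over the diene would help the endo approach, and it expected the inward methyl group of the exo approach to bring only a penalty. The regiochemical gap was expected to exceed the endo-exo gap.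

Before any number, the convention: energies are given in electronic energy at ωB97M-V/def2-TZVP//B3LYP-D3(BJ)/def2-SVP in the gas phase, unless something else is named, and a barrier is counted from the separated molecules. On the ranking, the blind forecast that the barriers would rise in the order the endo para path, the exo para path, the endo meta path and the exo meta path does not hold: in rising order of the barrier in electronic energy above the separated molecules at ωB97M-V/def2-TZVP//B3LYP-D3(BJ)/def2-SVP in the gas phase: the exo meta path, 18.8 kcal/mol, and the exo para path, 19.0 kcal/mol, about the same; the endo para path, 20.8 kcal/mol, and the endo meta path, 21.3 kcal/mol, about the same.

The spread across the four is a range of 2.5 kcal/mol between the lowest and the highest value of the barrier in electronic energy above the separated molecules at ωB97M-V/def2-TZVP//B3LYP-D3(BJ)/def2-SVP in the gas phase in the series. For the two exo paths, the barrier in electronic energy above the separated molecules at ωB97M-V/def2-TZVP//B3LYP-D3(BJ)/def2-SVP in the gas phase of the exo para path and that of the exo meta path lie 0.2 kcal/mol apart, which counts as about the same. Against the endo approaches, the barrier in electronic energy above the separated molecules at ωB97M-V/def2-TZVP//B3LYP-D3(BJ)/def2-SVP in the gas phase of the endo para path lies 2.0 kcal/mol above that of the exo meta path, and the barrier in electronic energy above the separated molecules at ωB97M-V/def2-TZVP//B3LYP-D3(BJ)/def2-SVP in the gas phase of the endo meta path lies 2.5 kcal/mol above that of the exo meta path.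

Now to the transition states themselves. One definition is needed: by bond order is meant the Wiberg bond order in the IAO basis, by charge the IAO charge, at B3LYP-D3(BJ)/def2-SVP. As for position, the transition state is early in all four paths. On the endo para path, C2-C8 has made 29% of its change in bond order at the transition state of the endo para path, and C9-C4 has made 40% of its change in bond order. On the exo para path, C2-C8 has made 31% of its change in bond order at the transition state of the exo para path, and C9-C4 has made 43% of its change in bond order. On the endo meta path, C2-C4 has made 38% of its change in bond order at the transition state of the endo meta path, and C9-C8 has made 32% of its change in bond order. On the exo meta path, C2-C4 has made 40% of its change in bond order at the transition state of the exo meta path, and C9-C8 has made 32% of its change in bond order.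

The products come next: in rising order of the reaction energy in electronic energy between the separate, relaxed molecules of the two sides at ωB97M-V/def2-TZVP//B3LYP-D3(BJ)/def2-SVP in the gas phase: the endo para path, -48.7 kcal/mol, and the exo para path, -48.7 kcal/mol, and the endo meta path, -48.4 kcal/mol, and the exo meta path, -48.4 kcal/mol, about the same.

As for your question of a single best path, the exo meta path and the exo para path lie too close to name a winner.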